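Two bonds are at stake in `CC(C)[S@:3](=O)[O:8][CH2:1][CH:7]=[CH2:5]>>CC(C)[S@@:3](=O)([CH2:5][CH:7]=[CH2:1])=[O:8]`: C5-S3 has to form and C1-O8 has to break. The step drawn here, read from left to right, is a [2,3] rearrangement of an allyl sulfinate to an allyl sulfone. S3 carries an isopropyl group and a second oxygen, O8 links S3 to the allyl chain through C1, and C5 is the methylene end of that chain. In the drawn product, C5-C7 drops to a single bond, C7-C1 rises to a double bond and O8-S3 rises to a double bond. Which of the two bonds at stake changes first, and where between reactant and product does the transition state lie?

S3, O8, C1, C7 and C5 are the reacting atoms, and the transition state holds them in a ring of five atoms. This structure has C5-S3 at 2.54 Å and C1-O8 at 2.05 Å at the transition state. The path begins with a C1-O8 distance of 1.43 Å at the reactant end of the path and closes with a C5-S3 distance of 1.84 Å at the product end of the path. How far has each bond come? The charges are IAO charges and the bond orders are of Wiberg's kind, in the IAO basis, at B3LYP-D3(BJ)/def2-SVP. The optimised structure has C5-S3 with a bond order of 0.23 at the transition state and C1-O8 with a bond order of 0.37. In the allyl chain the calculation finds C7-C1 with a bond order of 1.42 and C5-C7 with a bond order of 1.50. C1-O8 stands at 61% of its change in bond order, and C5-S3 stands at 30% of its change in bond order. This is a central transition state, and the two forming and breaking bonds have made 46% of their change in bond order on average at the transition state. Along the path the bonds change in one stage, and along the path C1-O8 changes before C5-S3.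

What motion carries the system across the saddle point, which has a single imaginary frequency of 330i cm-1? Of the stretching of the two forming and breaking bonds in the imaginary mode, C1-O8 makes up 85%. Which way does charge shift at the atoms of the stretching bond and at sulfur? The oxygen atom carries -0.57 e on O8 at the reactant end of the path, against -0.75 e on O8 at the transition state. Sulfur carries 1.20 e on S3 at the reactant end of the path, against 1.40 e on S3 at the transition state.

How high is the climb, and where does the step end? Unless something else is named, an energy here is an electronic energy at ωB97X-D/def2-TZVP on geometries from B3LYP-D3(BJ)/def2-SVP in the gas phase and a barrier is counted from the reactant at its lowest located minimum. For this rearrangement the calculation gives a barrier that comes to 34.2 kcal/mol in electronic energy above the reactant at its lowest located minimum at ωB97X-D/def2-TZVP//B3LYP-D3(BJ)/def2-SVP in the gas phase. The step ends with a -14.4 kcal/mol reaction energy in electronic energy between the reactant and the product, each at its lowest located minimum at ωB97X-D/def2-TZVP//B3LYP-D3(BJ)/def2-SVP in the gas phase.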